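`NN1C[N:1]1[CH3:3]`

Notes to self on the ring in which the bonds change: at the saddle point the reacting atoms C3, H3a and H3b form a ring of three atoms. That ring belongs to the saddle point alone.

The step as drawn is `NN1C[N:1]1[CH3:3]>>[H]/[C-:3]=[N+:1]1\CN1N.[H][H]`. The reactant `[CH3:3][N:1]1CN1N` carries a methyl group on N1, and N1 is one of the two nitrogens of a three-membered ring made of two nitrogens and a methylene carbon. The other ring nitrogen bears an amino group. C3 is the methyl carbon, and H3a and H3b are two of its hydrogens. Reading the products: C3-H3a breaks, C3-H3b breaks, and H3a-H3b forms, so both hydrogens leave the same carbon and depart as `[H][H]`. What remains is `[H]/[C-:3]=[N+:1]1\CN1N`, where C3 keeps a single hydrogen and is drawn with a negative formal charge, while N1 is drawn with a positive one. C3-N1 rises to a double bond in the drawing. The small ring and the amino group are drawn unchanged on both sides.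

Questions to keep open while reading on. How high is the climb to a saddle point where two bonds to hydrogen on a single carbon give way? How much does that number move when the same structures are evaluated at another level? And where does the product side lie?

Convention for everything below: barriers are counted from the minimum at the reactant end of the path; unless something else is named they are given in electronic energy, in the gas phase, at B3LYP-D3(BJ)/def2-SVP.

Starting with the level of the geometries, the calculation finds a barrier of 86.6 kcal/mol in electronic energy above the minimum at the reactant end of the path at B3LYP-D3(BJ)/def2-SVP in the gas phase. On the product side it has a reaction energy in electronic energy between the minima at the two ends of the path at B3LYP-D3(BJ)/def2-SVP in the gas phase that comes to 69.8 kcal/mol.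

Next, the same name with the dispersion term left off. Here the single points yield a barrier of 87.1 kcal/mol in electronic energy above the minimum at the reactant end of the path at B3LYP/def2-SVP//B3LYP-D3(BJ)/def2-SVP in the gas phase. Set against the starting level, in electronic energy in the gas phase, the change from B3LYP-D3(BJ)/def2-SVP to B3LYP/def2-SVP//B3LYP-D3(BJ)/def2-SVP moves the barrier, counted from the minimum at the reactant end of the path, by 0.5 kcal/mol, which counts as about the same. The product side comes with a reaction energy in electronic energy between the minima at the two ends of the path at B3LYP/def2-SVP//B3LYP-D3(BJ)/def2-SVP in the gas phase that comes to 69.1 kcal/mol.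

Then the remaining level, which differs in both parts of its name. For the climb I note a barrier of 93.5 kcal/mol in electronic energy above the minimum at the reactant end of the path at M06-2X/def2-TZVP//B3LYP-D3(BJ)/def2-SVP in the gas phase. For the product side there is a reaction energy in electronic energy between the minima at the two ends of the path at M06-2X/def2-TZVP//B3LYP-D3(BJ)/def2-SVP in the gas phase that comes to 72.3 kcal/mol. As for the shift, in electronic energy in the gas phase, the change from B3LYP-D3(BJ)/def2-SVP to M06-2X/def2-TZVP//B3LYP-D3(BJ)/def2-SVP raises the barrier, counted from the minimum at the reactant end of the path, by 6.9 kcal/mol.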